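What exactly is drawn? `C=C/[CH:2]=[N+:5](/C)[O-:8].C[C:9](C)=[CH:3]CC#N>>C=C[C@H:2]1[N:5](C)[O:8][C:9](C)(C)[C@H:3]1CC#N` C2 carries a vinyl group and is double-bonded to N5. N5 carries a methyl group and O8, with a positive formal charge on N5 and a negative one on O8. In the other molecule, C9 bears two methyl groups, and C3 bears a hydrogen and a cyanomethyl group.

As drawn, from left to right, this step is a 1,3-dipolar cycloaddition of a nitrone to an alkene.

What has to change? Two bonds form, C2-C3 and O8-C9. C2-N5 and C3-C9 each drop to a single bond. The product holds a five-membered ring of C2, N5, O8, C9 and C3.

What could the structures alone tell us about the energy? The forecaster reasoned that the vinyl group on C2 would make the nitrone somewhat more reactive. The forecaster expected the two methyl groups on C9 and the lost conjugation of the nitrone to raise the barrier. The forecaster reasoned that turning two pi bonds into two sigma bonds should take the reaction strongly downhill. It thought that the weak nitrogen-oxygen single bond and the lost vinyl conjugation would trim that gain.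

Before a height can mean anything, one has to say which energy is meant: unless the sentence names something else, read every energy as electronic energy at ωB97M-V/def2-TZVP on geometries from B3LYP-D3(BJ)/def2-SVP in the gas phase and every barrier as measured from the separated molecules.

How high is the climb, then? The calculation arrives at a barrier of 14.1 kcal/mol at ωB97M-V/def2-TZVP//B3LYP-D3(BJ)/def2-SVP in the gas phase, in electronic energy, above the separated molecules. The blind forecast of 17.0 kcal/mol for the barrier in electronic energy above the separated molecules at ωB97M-V/def2-TZVP//B3LYP-D3(BJ)/def2-SVP in the gas phase lies 2.9 kcal/mol over the calculated value.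

Does this height depend on the level? The barrier in electronic energy above the separated molecules in the gas phase, always with the saddle point and the minima on both sides as optimised at B3LYP-D3(BJ)/def2-SVP, comes to 9.5 kcal/mol at B3LYP-D3(BJ)/def2-SVP, 9.5 kcal/mol at B3LYP-D3(BJ)/6-31G(d), 9.9 kcal/mol at M06-2X/6-31G(d), 14.2 kcal/mol at PBE0-D3(BJ)/def2-TZVP and 14.1 kcal/mol at ωB97M-V/def2-TZVP. A sceptic takes the changes one at a time, each against the level of the geometries. The first swaps the basis set alone: going from B3LYP-D3(BJ)/def2-SVP to B3LYP-D3(BJ)/6-31G(d)//B3LYP-D3(BJ)/def2-SVP, in electronic energy in the gas phase, moves the barrier, counted from the separated molecules, by 0.0 kcal/mol: the two values count as about the same. The second brings in another functional: going from B3LYP-D3(BJ)/def2-SVP to M06-2X/6-31G(d)//B3LYP-D3(BJ)/def2-SVP, in electronic energy in the gas phase, moves the barrier, counted from the separated molecules, by 0.4 kcal/mol: the two values count as about the same. Last comes the third pairing, where going from B3LYP-D3(BJ)/def2-SVP to PBE0-D3(BJ)/def2-TZVP//B3LYP-D3(BJ)/def2-SVP, in electronic energy in the gas phase, raises the barrier, counted from the separated molecules, by 4.7 kcal/mol.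

Where does the step lead, and from which zero is that counted?

The path ends with a reaction energy of -19.5 kcal/mol at ωB97M-V/def2-TZVP//B3LYP-D3(BJ)/def2-SVP in the gas phase, in electronic energy, between the minima at the two ends of the path. The same step has a reaction energy of -9.9 kcal/mol at B3LYP-D3(BJ)/def2-SVP in the gas phase, in electronic energy, between the minima at the two ends of the path. The two sides show a reaction energy of -30.2 kcal/mol at ωB97M-V/def2-TZVP//B3LYP-D3(BJ)/def2-SVP in the gas phase, in electronic energy, between the separate, relaxed molecules of the two sides. The blind forecast of -30.0 kcal/mol for the reaction energy in electronic energy between the separate, relaxed molecules of the two sides at ωB97M-V/def2-TZVP//B3LYP-D3(BJ)/def2-SVP in the gas phase lies 0.2 kcal/mol over the calculated value and counts as a hit.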